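Which bonds have to change in `C([CH:8]=[CH2:1])Oc1[c:7]c(ccc1OC)C(=O)N1Cc2c(CC1)cc(OC)c(c2)OC1CCCC1>>COc1cc2CCN(C(=O)c3ccc(OC)c4OC[C@@H:8]([CH2:1])[c:7]34)Cc2cc1OC1CCCC1`? C8-C7 forms, and no drawn bond breaks. C1-C8 becomes a single bond.

In kind, the step is a five-membered ring closure by an aryl radical on an allyl group.

What sits around the reacting atoms? C7 is a ring carbon with an open valence. It stands between the ring carbon that bears the allyl ether oxygen and the ring carbon that bears the amide carbonyl group. C8 is the inner alkene carbon. It carries C1 as its methylene end, along with a second methylene group bonded to the ether oxygen.

What does the product ring contain? It holds C7, C8, that second methylene carbon, the ether oxygen and the ring carbon bearing that oxygen. C1 stands outside this ring, on C8, and carries the open valence.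

How far apart are C8 and C7 at the saddle, and what is the length of C1-C8 there? The optimised structure shows a C8-C7 distance of 2.35 Å at the saddle, with C1-C8 at 1.34 Å in the transition state.

How does C1-C8 compare in the two minima? The reactant has C1-C8 of length 1.33 Å at the reactant end, and the product has C1-C8 of length 1.48 Å at the path's end. The new bond in the product is C8-C7 at 1.52 Å at the path's end.

How high is the transition state, and where does the step finish?

Both energies and geometries rest on a neural network potential, OrbMol v2. Here, barriers start from the minimum at the start of the path, as gas-phase free energy (low modes treated after Grimme, at 298 K and 1 atm). The climb comes out as a 1.5 kcal/mol barrier. For the whole step, the calculation gives a -34.4 kcal/mol reaction energy, between the two end minima. The path was followed from one starting conformer. The potential aims to copy ωB97M-V with def2-TZVPD.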